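`C[C:9]1=[C:5](c2cc(F)cc(F)c2)[C@H:6]2CC[C@@H:2]1[C:8]2=[O:4]>>C[C:9]1=[CH:2]CC[CH:6]=[C:5]1c1cc(F)cc(F)c1.[C-:8]#[O+:4]` Start at the carbonyl and read outward. The ketone carbon C8 carries O4 and has two carbon neighbours, C2 and C6, each of which bears one hydrogen. C2 is also joined to C9, which bears a methyl group. C6 is also joined to C5, which bears a phenyl ring with a fluorine at each meta position. C5 and C9 are joined to each other by a carbon-carbon double bond. Two methylene groups in a row link C2 and C6 on the far side from that double bond. The six-membered carbon ring of the starting ketone carries the carbonyl carbon as a one-atom link across it.

One molecule goes in and two come out. C6-C8 and C2-C8 break, C8-O4 rises to a triple bond, and C8 leaves with O4 as carbon monoxide. What is new in the remaining six-membered ring is its diene: C6-C5 rises to a double bond, C9-C2 rises to a double bond, and C5-C9 drops to a single bond. C2 and C6 are now alkene carbons with one hydrogen each.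

The numbers of 53 reactions of our own computing, each, as drawn, a cheletropic loss of carbon monoxide from a cyclic ketone to a diene, stand together on a card (a summary in numbers, counted over reactions of one class) of this reaction's class; all of them start from a norborn-2-en-7-one with hydrogen or a methoxy, methoxycarbonyl, methyl, phenyl or trifluoromethyl group on a double-bond carbon of the ring; they have 14 to 20 non-hydrogen atoms in all. From member to member of the card the group on the other double-bond carbon changes. All energies here are electronic, at ωB97M-V/def2-TZVP//B3LYP-D3(BJ)/def2-SVP in the gas phase, and a barrier is measured from the minimum at the reactant end of the path. 37.9 kcal/mol is the card's median barrier, and 36.0 kcal/mol to 39.9 kcal/mol holds eight of ten of its barriers. As an estimate for a member left out, the median of the others has a mean absolute error of 1.2 kcal/mol; for 81% of the members it lies within two kcal/mol. Estimated from the other members alone, this reaction's barrier is 37.9 kcal/mol. The barrier that the calculation finds for this reaction is 39.1 kcal/mol. That lies inside the span of the card's middle eight tenths. Estimate and calculation lie 1.2 kcal/mol apart, the estimate too low; on the mean the card errs by 1.2 kcal/mol, so this miss is about as large. Of the two breaking bonds the card counts, in each reaction, the shorter and the longer; at the saddle point, the shorter breaking bond (C6-C8 here) spans 2.03 Å to 2.10 Å over the card's middle eight tenths, is estimated at 2.07 Å and calculated at 2.04 Å; the longer breaking bond (C2-C8 here) spans 2.11 Å to 2.23 Å over the card's middle eight tenths, is estimated at 2.14 Å and calculated at 2.16 Å.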